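Bonds first, in this step: `[CoH:5]<-1(<-[C-:4]#[O+])(<-[CH:3](=[CH2:6]1)c1nc2c(c([C@](c3ccc(cc3)OC)(C)O)n1)cccc2)(<-[C-]#[O+])<-[P:2](C)(C)c1ccccc1>>[Co:5](<-[C-]#[O+])([CH2:6][CH2:3]c1nc2ccccc2c([C@](O)(c2ccc(OC)cc2)C)n1)(<-[C-:4]#[O+])<-[P:2](c1ccccc1)(C)C`. C3-H5 forms while Co5-H5 and Co5-C3 turn into an agostic contact. The step is a hydride shift from cobalt to the inner carbon of a bound alkene. What sits on the metal? At the start Co5 holds dimethylphenylphosphine and two carbon monoxide ligands. Cobalt also holds H5 and the alkene C3-C6. C3 carries the quinazoline ring, and that ring carries a tertiary alcohol with methyl and methoxyphenyl groups. C6 carries only hydrogens. At the start the alkene is already lined up with the bond from Co5 to H5. On Co5, P2 starts opposite H5, and at the end it still stands opposite H5. After the shift, C3 carries the former H5 and C6 stays on cobalt. That is a linear alkyl. The drawing omits it, but at the end H5 and C3 are still held by Co5, an agostic contact. Behind the geometries and energies stands a neural network potential named OrbMol v2; OrbMol v2 approximates ωB97M-V/def2-TZVPD, and a small network trained at this level on like steps corrected energies and geometries alike. All three points were treated as singlets. This is a single step of the cycle, from a complex taken as already formed. One arrangement of the ligands was computed. No other reactive group of the molecule was examined.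

The forecaster was given the drawing, the kind of step, the method and a note on the starting form, but no number. The forecaster reasoned that the strongly donating phosphine loosened the hold on H5 and made the hydride mobile. It judged that attack at crowded C3, tied to an electron-poor ring, gave up conjugation and back-donation, which raised the barrier above that of a simple alkene. It still held hydrogen migration on cobalt to be easy. It expected the loss of the alkene donor to be offset by the strong new C3-H5 and Co5-C6 bonds, with the open site partly repaid by an agostic contact or a ring nitrogen. It reasoned that the step came out slightly downhill. It pictured the saddle point as a tight arrangement around Co5, C3 and H5, early in the hydrogen transfer, with Co5-H5 stretched only modestly and C3-H5 still long.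

Now the energies. Gas-phase electronic energy is meant, counted from the starting minimum. The path crosses a 5.1 kcal/mol barrier. The path began from a single starting conformer. For the barrier the guess stood at 10.0 kcal/mol, 4.9 kcal/mol too high. Counted from the start, the final form is 3.3 kcal/mol higher. The guess of -2.0 kcal/mol for end minus start was 5.3 kcal/mol too low. I note a barrier that comes to 1.8 kcal/mol for the way back. One barrier of the step, forward or back, lies near the method's error.

Next, the moving hydrogen. Co5-H5 goes from 1.48 Å before the step to 1.50 Å in the transition structure and to 1.61 Å after the step. For Co5-H5 at the transition state the forecast stood at 1.54 Å, 0.04 Å too long. At the saddle point C3-H5 is 1.58 Å, after the step 1.25 Å. On C3-H5 at the saddle the forecaster gave 1.72 Å, which is 0.14 Å too long.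

I turn to the alkene carbons. Co5-C3 reads 2.12 Å in the transition structure, against 2.17 Å before the step and 2.13 Å after the step. Co5-C6 moves from 2.06 Å in the transition structure to 1.98 Å after the step. C3-C6 passes from 1.37 Å before the step to 1.41 Å in the transition structure and to 1.47 Å after the step. The angle C6-Co5-H5 is 86° at the transition state. Then the other ligands. Co5-P2 moves from 2.19 Å through 2.16 Å at the transition state to 2.13 Å. At the saddle point Co5-C4 reads 1.79 Å; it is 1.76 Å before the step and 1.81 Å after the step. I end on one caution. Zero-point energy is not part of the electronic energies, and a hydrogen moves in this step.

Which carbon ends on cobalt was set by the drawing and not found by the calculation.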